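Start with what sits on the reacting carbons. The diene `CO[C:9]1=[CH:2]C[CH:4]=[CH:1]1` is a five-membered carbon ring with one methylene group; its methoxy group is on C9, an inner carbon of the diene unit, and the two diene ends are C2 and C4, each joined to that methylene. The alkene partner `O=C[C:6](F)=[CH2:3]` carries a fluorine and an aldehyde group on C6, while C3 is a plain methylene end.

In the product `CO[C:9]1=[CH:1][C@@H:4]2C[C@H:2]1[C@:6](F)(C=O)[CH2:3]2` two new bonds are drawn. C2-C6 forms, and it joins the diene end next to the methoxy-bearing carbon to the carbon with fluorine and aldehyde. C4-C3 forms between the other diene end and the methylene end. Inside the diene, C9-C1 rises to a double bond, while C2-C9 drops to a single bond and C1-C4 drops to a single bond. In the alkene, C6-C3 drops to a single bond. C6 ends up as a carbon with four different neighbours, next to the bridgehead C2.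

At the saddle point the reacting atoms form a ring of six atoms, the approach is endo, and the alkene partner is s-cis. All structures were optimised at B3LYP-D3(BJ)/def2-SVP; the other levels are single points on those structures.

How high is the climb to this saddle point, and how does the number depend on the level that is named with it? A word on conventions: energies are given in electronic energy at B3LYP-D3(BJ)/def2-SVP in the gas phase, unless something else is named, and a barrier is counted from the separated molecules. For the geometry's own level the result is a 4.9 kcal/mol barrier in electronic energy above the separated molecules at B3LYP-D3(BJ)/def2-SVP in the gas phase, and the product side comes with a -31.1 kcal/mol reaction energy in electronic energy between the separate, relaxed molecules of the two sides at B3LYP-D3(BJ)/def2-SVP in the gas phase.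

Now the other levels, one name at a time. The next level yields a 9.7 kcal/mol barrier in electronic energy above the separated molecules at M06-2X/6-311+G(d,p)//B3LYP-D3(BJ)/def2-SVP in the gas phase; set against B3LYP-D3(BJ)/def2-SVP, M06-2X/6-311+G(d,p)//B3LYP-D3(BJ)/def2-SVP raises the barrier, counted from the separated molecules, by 4.8 kcal/mol, both in electronic energy in the gas phase. Its value for the whole step is a -33.7 kcal/mol reaction energy in electronic energy between the separate, relaxed molecules of the two sides at M06-2X/6-311+G(d,p)//B3LYP-D3(BJ)/def2-SVP in the gas phase.

With the other basis set, the computed value is a 12.0 kcal/mol barrier in electronic energy above the separated molecules at M06-2X/def2-TZVP//B3LYP-D3(BJ)/def2-SVP in the gas phase. Set against B3LYP-D3(BJ)/def2-SVP, M06-2X/def2-TZVP//B3LYP-D3(BJ)/def2-SVP raises the barrier, counted from the separated molecules, by 7.1 kcal/mol, both in electronic energy in the gas phase. Here the step comes with a -30.8 kcal/mol reaction energy in electronic energy between the separate, relaxed molecules of the two sides at M06-2X/def2-TZVP//B3LYP-D3(BJ)/def2-SVP in the gas phase.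

What does the remaining level say? It returns a 12.3 kcal/mol barrier in electronic energy above the separated molecules at ωB97X-D/6-311+G(d,p)//B3LYP-D3(BJ)/def2-SVP in the gas phase and a -33.2 kcal/mol reaction energy in electronic energy between the separate, relaxed molecules of the two sides at ωB97X-D/6-311+G(d,p)//B3LYP-D3(BJ)/def2-SVP in the gas phase. Set against B3LYP-D3(BJ)/def2-SVP, ωB97X-D/6-311+G(d,p)//B3LYP-D3(BJ)/def2-SVP raises the barrier, counted from the separated molecules, by 7.4 kcal/mol, both in electronic energy in the gas phase.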